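`COc1cccc([C:8](=[O:7])[CH2:5][SiH:4](C)C)c1>>COc1cccc([C:8]([O:7][SiH:4](C)C)=[CH2:5])c1`

`C[SiH:4](C)[CH2:5][C:8](c1cccc([N+](=O)[O-])c1)=[O:7]>>C[SiH:4](C)[O:7][C:8](c1cccc([N+](=O)[O-])c1)=[CH2:5]`

Read from left to right, both reactions drawn here are of one class: each is a 1,3-shift of a silyl group from carbon to oxygen.

One group on the ring separates these two reactions: the methoxy member carries a methoxy group where the nitro member carries a nitro group. Everything else in the two drawings is identical. Each starting material is an aryl ketone. Its carbonyl carbon C8, double-bonded to O7, is joined to the benzene ring on one side and to the methylene carbon C5 on the other. C5 is also bonded to the silicon atom Si4, which carries two methyl groups and one hydrogen. The atoms Si4, C5, C8 and O7 form the chain in which all the bond changes take place.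

In both reactions the Si4-O7 bond forms and the Si4-C5 bond breaks. C5-C8 rises to a double bond, and C8-O7 drops to a single bond. The two methyl groups and the hydrogen stay on silicon throughout.

The changed group sits on neither C5 nor C8, nor on any other atom that gains or loses a bond, and it is not attached to one either. C8 is attached to a ring carbon, and the group stands meta to that carbon, with one ring carbon between them.

Each product is a silyl enol ether: C8 carries the ring, O7 and a terminal methylene C5, and O7 carries the dimethylsilyl group. The methoxy member ends with its methoxy group on the ring, the nitro member with its nitro group.

Which barrier is the lower is said only for gaps over 1.0 kcal/mol; the numbers compared are electronic energies in the gas phase; each structure is the one optimised at B3LYP-D3(BJ)/def2-SVP, whatever the level of its energy; the two barriers have the same kind of zero: the reactant at its lowest located minimum.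

For the methoxy member the barrier at M06-2X/def2-TZVP is 29.5 kcal/mol, for the nitro member it is 31.3 kcal/mol; the methoxy member's is the lower by 1.8 kcal/mol.

The barriers at ωB97M-V/def2-TZVP are 28.9 kcal/mol for the methoxy member and 30.9 kcal/mol for the nitro member: the two lie 2.0 kcal/mol apart, and the methoxy member has the lower barrier.

The methoxy member's barrier moves by -0.6 kcal/mol from M06-2X/def2-TZVP to ωB97M-V/def2-TZVP, the nitro member's by -0.4 kcal/mol: the gap (the nitro member's barrier less the methoxy member's) goes from +1.8 kcal/mol to +2.0 kcal/mol and so moves by 0.2 kcal/mol.

Taking the counted pairs of the class together, 196 pairs of 185 reactions, the same change of level moves a barrier by 0.6 kcal/mol in the median and a pair's gap by 0.2 kcal/mol, sizes without sign; eight of ten gaps move by 0.5 kcal/mol or less; counted over the 126 pairs whose gap is called at M06-2X/def2-TZVP: the same order at ωB97M-V/def2-TZVP in 118, the other order in none, too close to call in 8; the count takes in this pair too.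

If a further pair of this class is in question, what the gap is at M06-2X/def2-TZVP serves as the estimate at ωB97M-V/def2-TZVP, and eight of ten stay within 0.5 kcal/mol of that; a barrier by itself moves by 0.6 kcal/mol in the median, at least twice as far as a gap (0.2 kcal/mol); how true either level is lies outside these numbers.

With 0.2 kcal/mol, the move of this pair's gap lies within the allowance of 0.5 kcal/mol; the methoxy member has the lower barrier at M06-2X/def2-TZVP and at ωB97M-V/def2-TZVP alike: the order holds.

How often such an estimate holds was counted on some computed cases of the class; for further cases it may hold less often.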